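`COc1cccc(/[N:4]=[CH:1]/[N-:8][N+:3]#[C:7]C)c1`

Note to self, start with what sits where: a meta-methoxyphenyl group on N4, one hydrogen on C1, a methyl group on C7. As drawn: `COc1cccc(/[N:4]=[CH:1]/[N-:8][N+:3]#[C:7]C)c1>>COc1cccc(-[n:4]2[c:7](C)[n:3][n:8][cH:1]2)c1`. As drawn, from left to right, this step is a ring closure of an N-imidoyl nitrile imine to a 4H-1,2,4-triazole. The reactant is an open chain running N4, C1, N8, N3, C7. N4 carries the aryl group and is double-bonded to C1, the imine carbon. C1 is singly bonded to N8, which holds the formal negative charge. N8 is singly bonded to N3, which holds the formal positive charge and is triple-bonded to C7, the nitrile carbon. The new bond joins the two chain ends: C7-N4 forms. C1-N4 drops to a single bond and N8-C1 rises to a double bond. C7-N3 is triple in the reactant and double in the product. The product is a neutral five-membered ring of three nitrogens and two carbons. N4 is now the ring nitrogen bearing the aryl group, flanked by C1 with its hydrogen and C7 with its methyl group, and N3 and N8 are adjacent ring nitrogens. In this class one molecule passes through the saddle point; level, geometries and harmonic frequencies: B3LYP-D3(BJ)/def2-SVP, gas phase; both barriers count from the reactant at its lowest located minimum. To the electronic barrier is added the change in zero-point energy, the energy that a molecule's vibrations keep even at absolute zero. With zero-point energy the barrier of this step reads 5.5 kcal/mol, in electronic energy 6.0 kcal/mol: they differ by the correction, -0.5 kcal/mol. In the 65 steps counted for this class the median correction is -0.5 kcal/mol, four in five from -0.6 kcal/mol to -0.4 kcal/mol; this step's correction lies inside that range. Expect a further step's barrier with zero-point energy to be its electronic barrier less 0.5 kcal/mol, with a margin of 0.1 kcal/mol, as in at least four of five counted steps of the class. Here: 5.5 kcal/mol with the median correction, 5.5 kcal/mol by the calculation: 0.0 kcal/mol apart, inside the margin.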